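A: Start from the reactant as drawn, `C[CH:7](C)[O:4]/[CH:1]=[N:9]\[NH:6]N`. C7 is a secondary carbon with two methyl groups, and it hangs on O4. O4 is bonded to C1, C1 is doubly bonded to N9, and N9 carries N6, which bears one hydrogen and an amino group.

B: And the product?

A: `C[CH:7](C)[N@@H+:6](N)/[N:9]=[CH:1]\[O-:4]`. The isopropyl group now sits on N6, which has a formal positive charge, and O4 has a formal negative charge. C7-O4 breaks and C7-N6 forms. The chain from O4 through C1 and N9 to N6 stays intact.

B: So the alkyl group moves from one end of that chain to the other, within one molecule. What would one expect from the structures alone?

A: A forecaster who saw no numbers reasoned that the product, with its separated charges and no solvent around it, should lie above the neutral reactant. The forecaster concluded that the transition state would therefore be late.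

B: And the geometry of the transfer?

A: The forecaster argued that C7 could not be attacked from the back in a straight line while both O4 and N6 belong to the same short chain. It reasoned that the carbon-oxygen bond would stretch before the nitrogen engaged C7, and that the two methyl groups should help C7 carry positive charge. From that it expected the path to divide into a dissociative stage and then a bond-forming stage, and it expected the barrier to be costly.

B: Then let us walk the path. What conventions apply?

A: Throughout, the level is B3LYP-D3(BJ)/def2-SVP in the gas phase and the energies are given in electronic energy, unless something else is named; a barrier is counted from the minimum at the reactant end of the path. Also, bond orders are Wiberg bond orders in the IAO basis.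

B: Look at C7 where the carbon-oxygen bond is being given up. Where do both partners stand?

A: In the calculation, at 25% of the stretch of the path in which the bonds change the electronic energy at B3LYP-D3(BJ)/def2-SVP in the gas phase is 38.4 kcal/mol above the minimum at the reactant end of the path, with C7-N6 at 2.58 Å (bond order 0.18), C7-O4 at 2.12 Å (0.43).

B: Where does the saddle point come relative to that?

A: A short way on: the transition state comes at 35% of the stretch of the path in which the bonds change. There, at the transition state, C7-N6 is less advanced than C7-O4.

B: How high is it?

A: The path's own top corresponds to a barrier in electronic energy above the minimum at the reactant end of the path at B3LYP-D3(BJ)/def2-SVP in the gas phase that comes to 40.4 kcal/mol. Single points on the same geometries yield a barrier in electronic energy above the minimum at the reactant end of the path at ωB97M-V/def2-TZVP//B3LYP-D3(BJ)/def2-SVP in the gas phase that comes to 47.3 kcal/mol.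

B: How did the height come out against the forecast?

A: The blind forecast of 42.0 kcal/mol for the barrier in electronic energy above the minimum at the reactant end of the path at B3LYP-D3(BJ)/def2-SVP in the gas phase came out 1.6 kcal/mol too high, which counts as a hit.

B: Now go past the top and watch N6 and C7.

A: On the product side, at 75% of the stretch of the path in which the bonds change the electronic energy at B3LYP-D3(BJ)/def2-SVP in the gas phase is 25.3 kcal/mol above the minimum at the reactant end of the path, with C7-N6 at 2.06 Å (bond order 0.57), C7-O4 at 2.75 Å (0.06).

B: Which of the two bonds changes when, across the whole stretch?

A: The midpoints tell it: C7-O4 is half changed at 24% of the stretch of the path in which the bonds change, and C7-N6 is half changed at 63% of that stretch. On the sequence, the blind forecast that C7-O4 would change before C7-N6 along the path holds: along the path C7-O4 changes before C7-N6.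

B: And the location of the saddle point?

A: The forecast that the transition state would be late does not hold: judged by how far the bond changes have come, the transition state is central.

B: That leaves the question of how the path is divided.

A: As to its shape, the forecast that the path would run in two stages does not hold: the path runs in one stage.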